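`CC[B@H-:8](C)[N+:7](C)=[CH2:1]`

Which bonds change in this adduct, and how high is the barrier for that change?

Start with the bond to make, H8-C1, and the bond to break, B8-H8, in `CC[B@H-:8](C)[N+:7](C)=[CH2:1]>>CC[B:8](C)[N:7](C)[CH3:1]`.

The step drawn here, read from left to right, is a hydride shift from boron to carbon in the Lewis adduct of a borane and an imine. The step starts from the Lewis adduct of the borane and the imine, and the B-N bond stays; the saddle point and the path are computed here for that adduct alone, in the gas phase.

In the reactant, B8 carries a formal negative charge and bears H8, a methyl group and an ethyl group, and its fourth bond goes to N7. N7 carries a formal positive charge, bears a methyl group and is joined by a double bond to C1, a methylene end. H8 leaves B8 and passes to C1, and C1 becomes a methyl group. The C1-N7 bond drops to a single bond. The product, an aminoborane, has no formal charges: B8 has three bonds, and N7 bears two methyl groups.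

No structure was relaxed in a solvent model: each such model acts on the gas-phase geometries as they are; the barriers told here are electronic energies, all at B3LYP-D3(BJ)/def2-SVP; each barrier stands above the reactant at its lowest located minimum. This step's barrier is 29.3 kcal/mol in the gas phase and 32.2 kcal/mol in a conductor-like polarizable continuum model of acetonitrile, a shift of +2.9 kcal/mol with the change of medium. Across the 108 steps counted in this class, this change of medium moves the barrier by +2.7 kcal/mol in the median; +1.9 kcal/mol to +3.3 kcal/mol covers eight of ten steps; this step, itself counted, lies within that span. With a further step of the class in view, to get the barrier in the conductor-like model of acetonitrile, add 2.7 kcal/mol to the one in the gas phase; the margin on that is 0.8 kcal/mol, the span's greatest distance from the median; that margin is on the change of medium alone. This step's barrier by the rule is 29.3 kcal/mol plus 2.7 kcal/mol, which is 32.0 kcal/mol; computed in the conductor-like model of acetonitrile, the barrier is 32.2 kcal/mol, so that 0.2 kcal/mol lies between the two, inside the margin; with nothing added the gap would be 2.9 kcal/mol.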